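One bond has to be made and two broken in `C[C:1]1([CH3:4])C[N:5]1[CH3:8]>>C[C:1]1=[N+:5]([CH2-:8])C1.[CH4:4]`: C4-H8 forms, while C8-H8 and C1-C4 break. Steps of two public data sets, computed anew, with the same pattern of forming, breaking and order-changing bonds between the same elements make up its class.

The reactant `[CH3:8][N:5]1C[C:1]1(C)[CH3:4]` is an aziridine, a three-membered ring of N5, C1 and one unlabelled methylene carbon. N5 has three single bonds, to C1, to the ring methylene carbon and to the methyl carbon C8, and it bears no formal charge. H8 is one of the three hydrogens on C8. C1 carries no hydrogen: besides its two ring bonds it holds two methyl groups, C4 and a second, unlabelled one. Neither that second methyl group nor the ring methylene carbon, with its two hydrogens, has a bond among those that change.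

H8 passes from C8 to C4, and C4 leaves C1 as methane, `[CH4:4]`. At the saddle point the reacting atoms C1, C4, H8, C8 and N5 form a ring of five atoms.

The other product, `[CH2-:8][N+:5]1=[C:1](C)C1`, keeps the three-membered ring, and within it N5-C1 rises to a double bond. C1 now bears one methyl group. N5 bears a formal positive charge, and C8, now a methylene end with two hydrogens, bears a formal negative charge. The reactant is neutral, and the two formal charges of this product cancel. C8-N5 is drawn as a single bond on both sides of the reaction.

The geometries come from B3LYP-D3(BJ)/def2-SVP; the barriers, electronic energies in the gas phase, count from the minimum at the reactant end of the path. -0.2 kcal/mol: by so much this step's barrier moves from B3LYP/def2-SVP, 91.6 kcal/mol, to B3LYP-D3(BJ)/def2-SVP, 91.4 kcal/mol. For that change the class's median is -0.2 kcal/mol over 48 steps computed alike; eight of ten lie between -0.7 kcal/mol and +0.2 kcal/mol; this step lies inside that span. The class's median move, -0.2 kcal/mol, is small: what counts on a next step of this class computed alike is the allowance: the barrier at B3LYP/def2-SVP with the median added came within 0.5 kcal/mol of the barrier at B3LYP-D3(BJ)/def2-SVP in eight of ten or more of these steps. For this step the sum is 91.4 kcal/mol and the barrier at B3LYP-D3(BJ)/def2-SVP 91.4 kcal/mol: 0.0 kcal/mol apart, within the allowance; without the median added the miss is 0.2 kcal/mol; this step is itself among the 48 steps counted.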